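`FC(F)[C:6](C(F)F)=[O+:4][O-:3].COC(C[OH:1])OC`

Trust the drawing and nothing else. C6 carries two difluoromethyl groups and is double-bonded to O4; O4 bears a positive formal charge and is joined to O3, which bears a negative one. In the other partner, O1 carries H1 and stands on a methylene group, and the carbon next to that methylene holds two methoxy groups. The reaction as drawn is `FC(F)[C:6](C(F)F)=[O+:4][O-:3].COC(C[OH:1])OC>>COC(C[O:1][C:6](C(F)F)(C(F)F)[O:4][OH:3])OC`. As drawn, from left to right, this step is an addition of the O-H bond of a single water or alcohol molecule across a carbonyl oxide, computed in the gas phase.

Compare the two sides atom by atom: C6-O1 forms, O3-H1 forms, O1-H1 breaks, and C6-O4 drops to a single bond. H1 leaves O1 and ends up on O3, while O3 stays joined to O4. C6 in the drawn product carries four single bonds: to O1, to O4 and to a carbon of each difluoromethyl group.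

Every claim beyond the drawing has to come from a calculation, and a calculation's terms need stating. Here the level is B3LYP-D3(BJ)/def2-SVP in the gas phase, the energies are given in electronic energy and a barrier is counted from the complex of the two partners, unless something else is named. For the bonds, the charges are IAO charges and the bond orders are of Wiberg's kind, in the IAO basis.

What do C6-O1, O3-H1 and O1-H1 measure at a point near the reactant end of the stretch in which they change? In the calculation, at 3% of the stretch of the path in which the bonds change, the electronic energy at B3LYP-D3(BJ)/def2-SVP in the gas phase is 8.6 kcal/mol above the complex of the two partners, with C6-O1 at 2.23 Å (bond order 0.13), O3-H1 at 1.81 Å (0.11), O1-H1 at 0.99 Å (0.75).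

Where does the transition state lie? The transition state lies at 36% of the stretch of the path in which the bonds change. What do C6-O1, O3-H1 and O1-H1 measure at that place? Along the computed path, at 36% of the stretch of the path in which the bonds change, the electronic energy at B3LYP-D3(BJ)/def2-SVP in the gas phase is 10.3 kcal/mol above the complex of the two partners, with C6-O1 at 1.99 Å (bond order 0.32), O3-H1 at 1.51 Å (0.25), O1-H1 at 1.06 Å (0.62). The point at 36% of that stretch is not the path's end: its energy stands 41.7 kcal/mol above the minimum at the product end of the path. The calculation assigns the step a -31.4 kcal/mol reaction energy between the minima at the two ends of the path, in electronic energy at B3LYP-D3(BJ)/def2-SVP in the gas phase.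

How high is the barrier? The computed climb comes to a 10.3 kcal/mol barrier above the complex of the two partners, in electronic energy at B3LYP-D3(BJ)/def2-SVP in the gas phase. Beside it stands a 9.3 kcal/mol barrier above the complex of the two partners, in electronic energy at ωB97M-V/def2-TZVP//B3LYP-D3(BJ)/def2-SVP in the gas phase.

Do O3-H1 and O1-H1 change together, or one after the other? Along the path O3-H1 and O1-H1 change together. How far has each of the two come at the transition state? O3-H1 and O1-H1 are about equally far along at the transition state. And what of C6-O1? C6-O1 reaches half of its change at 48% of the stretch of the path in which the bonds change. The path has a single stage.

Is this transition state early or late, and by what measure? Early or late is judged here by the bond orders: on average the three forming and breaking bonds have come 24% of their way at the transition state (early under 40%, late over 60%), which makes it early; the place on the way, in per cent of the stretch, is a second measure.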